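Student: How can I get a first number for the barrier of this rearrangement before anything is computed for it?

Tutor: Begin with the drawings, `C/[C:6](N)=[N:8]/N[C:5](=O)[OH:3]` on the left and `C[C@:6](N)([N:8]1N[C:5]1=O)[OH:3]` on the right. In the reactant, the oxygen O3 sits on the carbon C5, and C6 is doubly bonded to N8. In the product, O3 sits on C6, and N8 is joined to C5, so a ring of three atoms has closed: N8, the neighbouring nitrogen and C5. Two bonds form, C5-N8 and C6-O3. One bond breaks, C5-O3. The bond C6-N8 drops to a single bond. The four reacting atoms, C5, O3, C6 and N8, form a ring of four atoms at the transition state. Now the useful question: which other reactions change the same bonds, and what do their barriers tell us?

What makes these reactions one class: C5-N8 and C6-O3 form, C5-O3 breaks, and C6-N8 changes its bond order; one reactant molecule; the RGD1 data set, computed anew at B3LYP-D3(BJ)/def2-SVP. Nothing else is shared by rule. The numbers of the class are counted over 47 of the reactions of this class from the RGD1 data set that we have computed anew, each with a path of our own that joins its two ends.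

Before the energies, a word on the convention: the level is ωB97M-V/def2-TZVP//B3LYP-D3(BJ)/def2-SVP in the gas phase and the energies are given in electronic energy, unless something else is named; a barrier is counted from the minimum at the reactant end of the path. The anchor is the middle of the distribution, and the count over those reactions yields a median barrier of the class of 63.2 kcal/mol in electronic energy above the minimum at the reactant end of the path. Toward the easy end of the spread stands a 10th-percentile barrier of the class of 49.1 kcal/mol.

How does one turn that into a number for our molecule? The card is asked again with our reaction set aside, and the class card's estimate of 62.8 kcal/mol for the barrier in electronic energy above the minimum at the reactant end of the path at ωB97M-V/def2-TZVP//B3LYP-D3(BJ)/def2-SVP in the gas phase, made without this reaction, came out 19.4 kcal/mol too low. How far does the card miss when it is tested on its own reactions? That test gives a mean absolute error of 12.3 kcal/mol for the card's own estimate of the barrier in electronic energy (the median of the other members), each member left out in turn.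

Student: And what does the reaction's own path say?

Tutor: For this molecule itself the saddle point lies at a barrier of 82.2 kcal/mol in electronic energy above the minimum at the reactant end of the path at ωB97M-V/def2-TZVP//B3LYP-D3(BJ)/def2-SVP in the gas phase. Across the whole step, the path has a reaction energy of 46.5 kcal/mol in electronic energy between the minima at the two ends of the path at ωB97M-V/def2-TZVP//B3LYP-D3(BJ)/def2-SVP in the gas phase.

Student: Can the same card tell me what the saddle point looks like?

Tutor: It can be asked, bond by bond. Take the spread first. For the closing ring bond the card has a 10th-percentile C5-N8 length of 1.50 Å at the transition states of the class. For the new bond to oxygen it has a median C6-O3 length of 1.72 Å. For the breaking bond the range runs from a 10th-percentile C5-O3 length of 1.67 Å to a 90th-percentile C5-O3 length of 2.28 Å.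

Next come the estimates for our case. For the ring closure, the class card's estimate of 2.21 Å for C5-N8 at the transition state, made without this reaction, came out 0.69 Å too long. For the arriving oxygen, the class card's estimate of 1.71 Å for C6-O3 at the transition state, made without this reaction, came out 0.23 Å too short. For the departing oxygen, the class card's estimate of 2.18 Å for C5-O3 at the transition state, made without this reaction, came out 0.37 Å too long. The optimised saddle point itself has 1.52 Å for C5-N8 and 1.94 Å for C6-O3 and 1.81 Å for C5-O3 at the transition state. As for the two bonds that O3 holds there, C6-O3 at the transition state, 1.94 Å, is longer than C5-O3, 1.81 Å.

Lengths of different kinds of bond are awkward to set side by side, and bond orders are the other yardstick; the bond orders are of Wiberg's kind, in the IAO basis, at B3LYP-D3(BJ)/def2-SVP. Which of the two new bonds has come further? By that yardstick, C5-N8 is further along than C6-O3 at the transition state. And where along the path does the saddle point stand? By the same measure, this is a central transition state.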